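In `C[c:7]1[n:10][cH:11][cH:8][n:5][n:1]1.C/[CH:6]=[CH:4]/C=O>>C[C@@:7]12[N:10]=[CH:11][C@@H:8]([N:5]=[N:1]1)[C@H:4](C=O)[C@H:6]2C` the bonds to be made are C7-C6 and C8-C4, and none breaks: every other change among the reacting atoms is one of bond order. As drawn, from left to right, this step is a Diels-Alder reaction of an azine with an alkene. The azine is `C[c:7]1[n:10][cH:11][cH:8][n:5][n:1]1`, a triazine: a six-membered ring of three nitrogen atoms, N1, N5 and N10, and three carbon atoms, C7, C8 and C11. Going round the ring, the atoms run C7, N1, N5, C8, C11, N10 and back to C7, so N1 and N5 are direct neighbours, while N10 stands alone between C7 and C11. C7 carries a methyl group and lies between two ring nitrogens, N1 and N10. C8 carries a hydrogen and has N5 and C11 as its ring neighbours; C11 also carries a hydrogen. C7 and C8 stand opposite one another in the ring, and these are the two ring atoms that take up the alkene. The alkene is `C/[CH:6]=[CH:4]/C=O`, crotonaldehyde, drawn trans about C6-C4. C6 bears a methyl group, C4 bears the aldehyde group, and each of the two also bears one hydrogen. As drawn, the new bond C7-C6 links the two carbons that carry methyl groups, and the new bond C8-C4 links the ring carbon that carries a hydrogen to the alkene carbon that carries the aldehyde group. In the ring, C7-N1, N5-C8, C7-N10 and C11-C8 each drop to a single bond, while N1-N5 and N10-C11 each rise to a double bond. C6-C4, the double bond of the alkene, drops to a single bond. The product `C[C@@H:6]1[C@@H:4](C=O)[C@H:8]2[CH:11]=[N:10][C@:7]1(C)[N:1]=[N:5]2` is bicyclic, with C7 and C8 as its bridgeheads, and three bridges of two atoms each connect them: N1 and N5, N10 and C11, C6 and C4. Bridgehead C7 now carries its methyl group, N1, N10 and C6; bridgehead C8 carries its hydrogen, N5, C11 and C4. On the two-carbon bridge, the methyl-bearing C6 stands next to C7 and the aldehyde-bearing C4 stands next to C8. Energies are electronic, at B3LYP-D3(BJ)/def2-SVP in the gas phase, counted from the complex of the two partners; how far a bond has come means the share made of its change in Wiberg bond order between the path's two ends. 27.6 kcal/mol up to the saddle point, +0.9 kcal/mol from end to end of the path. At the saddle point C7-C6 measures 2.11 Å (bond order 0.42) and C8-C4 measures 2.08 Å (bond order 0.42). On the mean the two forming bonds have come 46% of their way at the saddle point; the 210 steps of its class computed alike show a median of 42%, eight of ten between 39% and 44%: this step lies over the upper end of that span. These steps split at their median reaction energy, -7.0 kcal/mol: the more downhill half has its saddle points at a median of 41%, the other half at 43%: in this class the bonds have come less far at the saddle points of the more downhill steps; this step is of the less downhill half. Three classes, computed alike and ordered by their median reaction energies, each with that median and, behind it, the median of how far the bonds have come at its saddle points: an epoxidation of an alkene by a peracid (the Prilezhaev reaction), 120 steps: -52.6 kcal/mol, 28%; a Wolff rearrangement, 90 steps: -23.2 kcal/mol, 40%; this step's class, 210 steps: -7.0 kcal/mol, 42%. On a next step of this step's class allow for 3 points to either side of the class's median: eight of ten or more of its steps lie within that; less far the more downhill that next step is. For steps of this kind the more reliable ωB97M-V/def2-TZVP puts the reaction energy about 6 kcal/mol lower than B3LYP-D3(BJ)/def2-SVP does, which would make it about -5 kcal/mol for this step. In electronic energy the step is therefore downhill, not uphill. At ωB97M-V/def2-TZVP the median reaction energy for this step's class would be about -13 kcal/mol in place of -7.0 kcal/mol. At ωB97M-V/def2-TZVP the median reaction energy for the Wolff rearrangement would be about -33 kcal/mol in place of -23.2 kcal/mol.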